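The four-membered ring of `COC(OC)[C@H:4]1[C:7](=O)[C:1](C)=[C:3]1C` contains a carbonyl carbon, C7, which is joined to C4 on one side and to C1 on the other. C4 bears a hydrogen and a dimethoxymethyl group. C1 and C3 are joined by the ring's double bond, and each of them carries a methyl group. The drawn change is `COC(OC)[C@H:4]1[C:7](=O)[C:1](C)=[C:3]1C>>COC(OC)/[CH:4]=[C:3](/C)[C:1](C)=[C:7]=O`.

As drawn, from left to right, this step is an electrocyclic ring opening of a cyclobutenone to a vinylketene.

Which bonds have to change? C7-C4 breaks, and the four-membered ring opens. C7-C1 rises to a double bond, and so does C3-C4. C1-C3 drops to a single bond. The carbonyl carbon thus ends up in a chain, with its oxygen at one end and the carbon bearing the acetal group at the other.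

How far has the ring opened at the saddle point, and where do the neighbouring bonds stand there? Charges are IAO charges and bond orders are Wiberg bond orders in the IAO basis, at B3LYP-D3(BJ)/def2-SVP. The optimised structures have C7-C4 at 1.56 Å at the reactant end of the path and C7-C4 at 2.18 Å at the transition state. The saddle point shows a C7-C4 bond order of 0.36, and C7-C4 has made 65% of its change in bond order. The bonds around it stand at a C7-C1 bond order of 1.35, a C3-C4 bond order of 1.35 and a C1-C3 bond order of 1.33.

Where on the path does this point lie, and does anything come between the two ends? This is a late transition state, and the path runs in one stage.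

As the two carbons part, which of them takes up electrons? The calculation places 0.37 e on C7 at the reactant end of the path and 0.41 e on C7 at the transition state. On the other side of the breaking bond stand -0.19 e on C4 at the reactant end of the path and -0.27 e on C4 at the transition state.

How high is the climb to this saddle point? Barriers are counted from the minimum at the reactant end of the path; unless something else is named they are given in electronic energy, in the gas phase, at PBE0-D3(BJ)/def2-SVP//B3LYP-D3(BJ)/def2-SVP. With the saddle point and the minima on both sides kept as optimised at B3LYP-D3(BJ)/def2-SVP, the barrier in electronic energy above the minimum at the reactant end of the path in the gas phase comes to 29.3 kcal/mol at B3LYP-D3(BJ)/def2-SVP, 30.5 kcal/mol at B3LYP/6-31G(d), 35.3 kcal/mol at ωB97X-D/def2-SVP, 34.1 kcal/mol at ωB97X-D/def2-TZVP and 32.6 kcal/mol at PBE0-D3(BJ)/def2-SVP.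

What does a polar continuum do to that climb? In the calculation, the barrier, counted from the reactant at its lowest located minimum, rises by 1.1 kcal/mol on the way from the gas phase into the SMD (solvation model based on density) continuum model of acetonitrile, at B3LYP-D3(BJ)/def2-SVP, in electronic energy.

Where does the step end, once the open chain has formed? The path closes with an 11.3 kcal/mol reaction energy in electronic energy between the minima at the two ends of the path at PBE0-D3(BJ)/def2-SVP//B3LYP-D3(BJ)/def2-SVP in the gas phase.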